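`FC(F)/[CH:3]=[CH:2]\[O:9][CH2:5][CH:1]=[CH2:8]`

The reacting atoms form a ring of six at the transition state: C3, C2, O9, C5, C1 and C8, and the shape of that ring is a chair. In the reactant `FC(F)/[CH:3]=[CH:2]\[O:9][CH2:5][CH:1]=[CH2:8]` five bonds already link these atoms into an open chain. C3 carries the difluoromethyl group and is doubly bonded to C2. C2 is bound to O9, O9 to the methylene carbon C5, C5 to C1, and C1 is doubly bonded to the terminal carbon C8. The two chain ends, C3 and C8, share no bond. In the product `FC(F)[C@H:3]([CH2:8][CH:1]=[CH2:5])[CH:2]=[O:9]` the connectivity is shifted by one position all round the ring. C3-C8 forms. O9-C5 breaks. C2-O9 rises to a double bond and gives the aldehyde group, and C5-C1 rises to a double bond and gives the new terminal alkene. C3-C2 drops to a single bond, and C1-C8 drops to a single bond. C3 becomes a stereocentre that bears the difluoromethyl group, the aldehyde carbon C2, the allyl carbon C8 and one hydrogen.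

The drawn structures fix the start and the end and leave several things open. Does the path hold an intermediate between these two minima? Where in the bond reorganisation does the transition state lie? How high is it? At the top, which of the two sigma bonds has come further, the one being made or the one being lost?

Two conventions are needed to follow the path: the bond orders are of Wiberg's kind, in the IAO basis, and what follows is electronic energy at B3LYP-D3(BJ)/def2-SVP in the gas phase wherever nothing else is named, with each barrier counted from the minimum at the reactant end of the path. On the matter of an intermediate, the path runs in one stage.

The quantities to watch are the two ends of the chain and the carbon-oxygen bond across the ring from them. On the reactant side of the summit, 26% into the stretch of the path in which the bonds change, the electronic energy at B3LYP-D3(BJ)/def2-SVP in the gas phase stands at 22.7 kcal/mol above the minimum at the reactant end of the path; C3-C8 is 2.51 Å long (bond order 0.15), O9-C5 is 1.76 Å long (0.63).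

The next thing to locate is the summit itself. In the calculation the transition state comes at 39% of the stretch of the path in which the bonds change, and judged by how far the bond changes have come, the transition state is central. The height of this point is a barrier in electronic energy above the minimum at the reactant end of the path at B3LYP-D3(BJ)/def2-SVP in the gas phase that comes to 25.3 kcal/mol. A single-point energy on the same geometry yields a barrier in electronic energy above the minimum at the reactant end of the path at ωB97M-V/def2-TZVP//B3LYP-D3(BJ)/def2-SVP in the gas phase that comes to 31.0 kcal/mol.

With the summit placed, the two sigma bonds there can be set against each other: at the transition state, C3-C8 is less advanced than O9-C5. Each bond also has its own midpoint along the path. O9-C5 is half changed at 37% of the stretch of the path in which the bonds change; C3-C8 is half changed at 55% of that stretch.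

What remains is the state of the ring on the product side of the summit, where the same two distances and their bond orders are again the things to read, along with the energy. There, 49% into the stretch of the path in which the bonds change, the electronic energy at B3LYP-D3(BJ)/def2-SVP in the gas phase stands at 24.1 kcal/mol above the minimum at the reactant end of the path; C3-C8 is 2.28 Å long (bond order 0.41), O9-C5 is 2.04 Å long (0.30).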